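Start with the bonds that have to be made and broken in `CC[B:9](CC)[C@@H:4]1[CH:8]=[CH:5][C:1](C(F)(F)F)=[CH:6]1>>CC[B:9](CC)[C@H:8]1[CH:4]=[CH:6][C:1](C(F)(F)F)=[CH:5]1`: B9-C8 forms, and B9-C4 breaks. What do you see when you read the two sides? The ring has five carbon atoms, C4, C8, C5, C1 and C6, and it is a ring of five on both sides. On the left, B9 with its two ethyl groups stands on C4, and the ring's double bonds are C8-C5 and C1-C6. On the right, B9 stands on C8, the neighbour of C4. Where do the double bonds go? C8-C5 drops to a single bond, and C1-C6 drops to a single bond. C4-C6 rises to a double bond, and C5-C1 rises to a double bond. The trifluoromethyl group stays on C1.

As drawn, from left to right, this step is a [1,5]-sigmatropic shift of a boryl group around a cyclopentadiene ring. The two sides of this step are mirror images of one molecule, which a drawing without stereo marks does not show: the step is degenerate.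

Now to the calculation. You have one set of geometries here: the saddle point and the minima on both sides were optimised at B3LYP-D3(BJ)/def2-SVP in gas phase, and every other level you meet below is a single point on those geometries. Two questions stand open. How high is the barrier for carrying B9 from C4 to C8? And how far does that number differ from level to level? Unless the sentence names something else, read every energy as electronic energy at B3LYP-D3(BJ)/def2-SVP in the gas phase and every barrier as measured from the reactant at its lowest located minimum.

Take the shifts ahead of the barriers, and begin with the two levels that keep the geometry's basis set, one functional after the other. Going from B3LYP-D3(BJ)/def2-SVP to PBE0-D3(BJ)/def2-SVP//B3LYP-D3(BJ)/def2-SVP, in electronic energy in the gas phase, lowers the barrier, counted from the reactant at its lowest located minimum, by 2.5 kcal/mol. And the next functional? Going from B3LYP-D3(BJ)/def2-SVP to ωB97X-D/def2-SVP//B3LYP-D3(BJ)/def2-SVP, in electronic energy in the gas phase, moves the barrier, counted from the reactant at its lowest located minimum, by 0.5 kcal/mol: the two values count as about the same.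

Now the barriers themselves, in the same order, beginning where the geometries were found. Here the calculation gives a barrier that comes to 4.1 kcal/mol in electronic energy above the reactant at its lowest located minimum at B3LYP-D3(BJ)/def2-SVP in the gas phase. On to the next name, which brings a barrier that comes to 1.6 kcal/mol in electronic energy above the reactant at its lowest located minimum at PBE0-D3(BJ)/def2-SVP//B3LYP-D3(BJ)/def2-SVP in the gas phase. Then you have a barrier that comes to 3.6 kcal/mol in electronic energy above the reactant at its lowest located minimum at ωB97X-D/def2-SVP//B3LYP-D3(BJ)/def2-SVP in the gas phase. One level remains, with a basis set of its own, and it gives a barrier that comes to 3.1 kcal/mol in electronic energy above the reactant at its lowest located minimum at M06-2X/6-311+G(d,p)//B3LYP-D3(BJ)/def2-SVP in the gas phase.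

Now the reaction energies, in the same order. You begin with a reaction energy that comes to 0.0 kcal/mol in electronic energy between the reactant and the product, each at its lowest located minimum at B3LYP-D3(BJ)/def2-SVP in the gas phase. Next stands a reaction energy that comes to 0.0 kcal/mol in electronic energy between the reactant and the product, each at its lowest located minimum at PBE0-D3(BJ)/def2-SVP//B3LYP-D3(BJ)/def2-SVP in the gas phase. Then comes a reaction energy that comes to 0.0 kcal/mol in electronic energy between the reactant and the product, each at its lowest located minimum at ωB97X-D/def2-SVP//B3LYP-D3(BJ)/def2-SVP in the gas phase. The remaining level gives a reaction energy that comes to 0.0 kcal/mol in electronic energy between the reactant and the product, each at its lowest located minimum at M06-2X/6-311+G(d,p)//B3LYP-D3(BJ)/def2-SVP in the gas phase.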